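A: In `CCC[C@@H:2]1[CH2:7][CH:1]=[N:8]1>>CCC/[CH:2]=[N:8]/[CH:1]=[CH2:7]`, C7-C2 breaks, C7-C1 rises to a double bond, N8-C2 rises to a double bond and C1-N8 drops to a single bond.

B: So one bond breaks, none forms, and the other three change order. What are we looking at?

A: The step drawn here, read from left to right, is a four-electron ring opening of a 1-azetine.

B: The drawn ring has four atoms, with one nitrogen in it. The propyl chain sits on C2, at one end of the bond that has to break, and C7 is a methylene. How long is C7-C2 at the saddle point?

A: The optimised structures have C7-C2 at 1.56 Å at the reactant end of the path and C7-C2 at 2.11 Å at the transition state.

B: And what has happened to the other three bonds by then?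

A: As a measure, the bond orders are of Wiberg's kind, in the IAO basis and the charges are IAO charges, at B3LYP-D3(BJ)/def2-SVP. The saddle point carries a bond order of 0.58 for C7-C2 at the transition state and a bond order of 1.60 for C1-N8. For the other pair it carries a bond order of 1.34 for C7-C1 and a bond order of 1.32 for N8-C2.

B: How far has the breaking bond come, and where does the saddle point lie between the two ends?

A: C7-C2 stands at 44% of its change in bond order, and the transition state is central. Along the path the bonds change in one stage.

B: Do the two ends of C7-C2 take up charge on the way?

A: Compare C7 with a charge of -0.30 e at the reactant end of the path and C7 with a charge of -0.37 e at the transition state. Its partner has C2 with a charge of 0.03 e at the reactant end of the path and C2 with a charge of 0.06 e at the transition state.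

B: Now the climb. How high is it, and does the answer hang on the functional?

A: What follows is electronic energy at ωB97M-V/def2-TZVP on geometries from B3LYP-D3(BJ)/def2-SVP in the gas phase wherever nothing else is named, with each barrier counted from the minimum at the reactant end of the path. On the geometries optimised at B3LYP-D3(BJ)/def2-SVP, the saddle point's and those of the minima on both sides, the barrier in electronic energy above the minimum at the reactant end of the path in the gas phase comes to 31.3 kcal/mol at B3LYP-D3(BJ)/def2-SVP, 32.0 kcal/mol at B3LYP/6-31G(d), 32.7 kcal/mol at PBE0-D3(BJ)/def2-TZVP, 34.8 kcal/mol at ωB97X-D/def2-TZVP and 33.9 kcal/mol at ωB97M-V/def2-TZVP.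

B: What does a continuum around the molecule do?

A: Going from the gas phase to the SMD (solvation model based on density) continuum model of acetonitrile at B3LYP-D3(BJ)/def2-SVP, in electronic energy, moves the barrier, counted from the reactant at its lowest located minimum, by 0.8 kcal/mol, which counts as about the same.

B: And where does the step end?

A: The open chain `C=C/N=C/CCC` closes the step with a reaction energy in electronic energy between the minima at the two ends of the path at ωB97M-V/def2-TZVP//B3LYP-D3(BJ)/def2-SVP in the gas phase that comes to -4.6 kcal/mol.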